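A: Read the drawn structures before anything else. Both reactants, `CC[C:8]1=[C:5](C(F)(F)F)[O:3][C:7](=[O:1])[C:10]1=[O:2]` and `[O:1]=[C:7]1[O:3][C:5](C(F)(F)F)=[C:8](C(=O)C(F)(F)F)[C:10]1=[O:2]`, are five-membered rings. C7 and C10 each carry a carbonyl oxygen, O3 links C5 to C7, and C5 bears a trifluoromethyl group.

B: What does the step do to that ring?

A: O3-C7 breaks and C7-C10 breaks. C7 leaves with O1 as carbon monoxide. The remaining atoms open into a ketene, `CC[C:8](=[C:10]=[O:2])[C:5](=[O:3])C(F)(F)F` for the ethyl member and `[O:2]=[C:10]=[C:8](C(=O)C(F)(F)F)[C:5](=[O:3])C(F)(F)F` for the trifluoroacetyl member. C10 ends as the central ketene carbon, joined to C8 and O2, and C5 ends as a ketone carbon holding O3.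

B: And where is the one change?

A: On C8, which carries ethyl in one member and trifluoroacetyl in the other. C8 neither forms nor breaks a bond as drawn. It stands next to C10, one end of the breaking C7-C10 bond.

B: What would one expect from that position?

A: The forecaster reasoned that a mild donor on C8 would stabilise the starting ring and do little for the ketene. It expected the trifluoroacetyl group to compete with C10 for the enol donation in the reactant. That group should then stabilise the ketene through conjugation. The forecaster expected the trifluoroacetyl member to have the lower barrier. It guessed a size for the gap as well. Barriers are counted from the reactant at its lowest located minimum; unless something else is named they are given in electronic energy, in the gas phase, at ωB97M-V/def2-TZVP//B3LYP-D3(BJ)/def2-SVP. The blind forecast that the trifluoroacetyl member would have the lower barrier holds: the barrier in electronic energy above the reactant at its lowest located minimum at ωB97M-V/def2-TZVP//B3LYP-D3(BJ)/def2-SVP in the gas phase for the ethyl member, 28.5 kcal/mol, is higher than that for the trifluoroacetyl member, 22.7 kcal/mol. Concerning the size of the gap, the blind forecast of 2.0 kcal/mol for the gap by which the trifluoroacetyl member would lie below the other, both barriers taken in electronic energy above the reactant at its lowest located minimum at ωB97M-V/def2-TZVP//B3LYP-D3(BJ)/def2-SVP in the gas phase, came out 3.8 kcal/mol too small.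

B: And across the change at C8, as a single figure?

A: The barrier in electronic energy above the reactant at its lowest located minimum at ωB97M-V/def2-TZVP//B3LYP-D3(BJ)/def2-SVP in the gas phase of the trifluoroacetyl member lies 5.8 kcal/mol below that of the ethyl member.

B: Now the transition states. Which of the two breaking bonds has come further in each?

A: Bond orders are Wiberg bond orders in the IAO basis, at B3LYP-D3(BJ)/def2-SVP. At the transition state of the ethyl member, O3-C7 is further along than C7-C10, and O3-C7 is further along than C7-C10 at the transition state of the trifluoroacetyl member.

B: How far has each bond come, and how evenly do they change?

A: The two members are about the same in the mean share of their change in bond order that the two breaking bonds have made, the share of its change in bond order that O3-C7 has made, the share of its change in bond order that C7-C10 has made and the synchronicity, all at the transition state.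

B: Where on the path do these structures stand?

A: The transition state is late in both members.

B: And where does the step end?

A: Once carbon monoxide has left, the reaction energy in electronic energy between the separate, relaxed molecules of the two sides at ωB97M-V/def2-TZVP//B3LYP-D3(BJ)/def2-SVP in the gas phase for the ethyl member, 11.7 kcal/mol, is higher than that for the trifluoroacetyl member, 6.3 kcal/mol.

B: What about the barriers at the level used for the geometries?

A: There, the barrier in electronic energy above the reactant at its lowest located minimum at B3LYP-D3(BJ)/def2-SVP in the gas phase for the trifluoroacetyl member, 23.7 kcal/mol, is lower than that for the ethyl member, 28.4 kcal/mol.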